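`CCOC/[C:5]([CH2:1]OCC)=[O+:8]/[O-:9]`

The bond to be made is H1-O9 and the bond to be broken is H1-C1, in the reaction `CCOC/[C:5]([CH2:1]OCC)=[O+:8]/[O-:9]>>CCOC/[C:5](=[CH:1]/OCC)[O:8][OH:9]`. As drawn, from left to right, this step is a 1,4-shift of a hydrogen from the syn alkyl group of a carbonyl oxide to its end oxygen.

The reactant, `CCOC[C:5]([CH2:1]OCC)=[O+:8][O-:9]`, is a carbonyl oxide. C5 is double-bonded to O8, which carries a formal positive charge, and O8 is bonded to O9, which carries a formal negative charge. C5 has two carbon neighbours. One of them is C1, and the other is a methylene carbon with an ethoxy group on it, so the two arms on C5 are the same group as drawn. C1 carries H1, a second hydrogen and an ethoxy group.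

In the step, H1 passes from C1 to O9. C1-C5 rises to a double bond, and C5-O8 drops to a single bond. The product, `CCO/[CH:1]=[C:5](/COCC)[O:8][OH:9]`, is a neutral hydroperoxide with no formal charges. Its end oxygen, O9, carries H1 and is bonded to O8, and O8 is bonded to C5. C1 is now a doubly bonded carbon with one hydrogen and an ethoxy group on it.

The barriers told here are electronic energies, all at B3LYP-D3(BJ)/def2-SVP; the zero of every barrier is the reactant at its lowest located minimum; the geometries are those optimised in the gas phase, and a solvent model enters by single-point energies on them. This step's barrier stands at 24.1 kcal/mol in the gas phase and at 25.6 kcal/mol in a conductor-like polarizable continuum model of toluene; the shift with the change of medium is +1.5 kcal/mol. Looking at all 62 counted steps of this class, the median of the shifts is +1.0 kcal/mol, and +0.5 kcal/mol to +1.6 kcal/mol is the span of eight in ten; this step belongs to those counted and lies within that span. Where a further step of this class comes in, the class's rule gives that step's barrier in the conductor-like model of toluene as the one in the gas phase plus 1.0 kcal/mol, plus or minus 0.6 kcal/mol, the span's greatest distance from the median; the margin speaks of the shift alone and leaves open whether the continuum model is right; the margin of this class is larger than half of its median shift (0.6 kcal/mol against 1.0 kcal/mol): in eight of ten counted steps the barrier shifts the same way, by +0.5 kcal/mol at one end and +1.6 kcal/mol at the other. With this step's own numbers the rule reads 24.1 kcal/mol plus 1.0 kcal/mol, or 25.1 kcal/mol; in the conductor-like model of toluene the calculation finds 25.6 kcal/mol, and that leaves 0.5 kcal/mol, inside the margin; had nothing been added, 1.5 kcal/mol would lie between the two.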